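The step starts from two partners and ends in one ring: `COC(=O)[N-:1][N+:8](C)=[CH2:2].C/[CH:9]=[CH:3]\[N+](=O)[O-]>>COC(=O)[N:1]1[N:8](C)[CH2:2][C@H:3]([N+](=O)[O-])[C@@H:9]1C`. Read from the left, the nitrogen N1 carries a formal negative charge and the methoxycarbonyl group. N1 is bonded to N8, which carries a formal positive charge and a methyl group. N8 is double-bonded to C2, a methylene end. In the other partner a double bond joins C3 and C9: C3 bears the nitro group and one hydrogen, C9 a methyl group and one hydrogen. The nitro and methyl groups stand on the same side of that double bond as drawn.

As drawn, from left to right, this step is a 1,3-dipolar cycloaddition of an azomethine imine to an alkene.

The methylene end C2 meets the nitro-bearing C3, and the ester-bearing N1 meets the methyl-bearing C9, so the drawing has two bonds forming, C2-C3 and N1-C9. In the same step C2-N8 drops to a single bond and C3-C9 drops to a single bond. The product as drawn contains a five-membered ring. Its ring atoms, in sequence, are N1, N8, C2, C3 and C9. The ester group remains on N1, the methyl group on N8, the nitro group on C3 and the other methyl group on C9, and the formal charges on N1 and N8 are gone. The path followed here runs through the exo transition state.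

Energies and bond orders now enter. What follows is electronic energy at B3LYP-D3(BJ)/def2-SVP in the gas phase, with each barrier counted from the complex of the two partners, wherever nothing else is named. Likewise, by bond order is meant the Wiberg bond order in the IAO basis. The atoms to look at along the path are C2 and C3 on one side, N1 and C9 on the other. 2% of the way along the stretch of the path in which the bonds change, the electronic energy at B3LYP-D3(BJ)/def2-SVP in the gas phase lies 1.4 kcal/mol above the complex of the two partners; C2-C3 measures 2.85 Å (bond order 0.06), N1-C9 measures 2.48 Å (0.11).

Where does the transition state lie? The transition state is reached at 42% of the stretch of the path in which the bonds change.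

How high is it? The calculation arrives at a barrier that comes to 4.7 kcal/mol above the complex of the two partners, in electronic energy at B3LYP-D3(BJ)/def2-SVP in the gas phase. Beside it stands a barrier that comes to 7.6 kcal/mol above the complex of the two partners, in electronic energy at ωB97M-V/def2-TZVP//B3LYP-D3(BJ)/def2-SVP in the gas phase.

How far have the two forming bonds changed at that saddle point? The two forming bonds have made 29% of their change in bond order at the transition state, on average: by that measure (under 40% early, over 60% late) it is early; where it lies on the way, in per cent of the stretch, is another measure. The path has a single stage.

Beyond the saddle point, the bonds to read are again C2-C3 and N1-C9. 49% of the way along the stretch of the path in which the bonds change, the electronic energy at B3LYP-D3(BJ)/def2-SVP in the gas phase lies 4.3 kcal/mol above the complex of the two partners; C2-C3 measures 2.26 Å (bond order 0.34), N1-C9 measures 2.06 Å (0.43). At 49% of that stretch the path is not yet at its end: the energy there lies 42.3 kcal/mol above the minimum at the product end of the path. The path as a whole has a -38.0 kcal/mol reaction energy between the minima at the two ends of the path, in electronic energy at B3LYP-D3(BJ)/def2-SVP in the gas phase.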